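Two bonds have to be made in `O=C1CC[N+:1](=[CH2:6])[N-:7]1.COB(OC)[C:2]#[CH:9]>>COB(OC)[C:2]1=[CH:9][N:7]2C(=O)CC[N:1]2[CH2:6]1`, C6-C2 and N7-C9, and none is broken outright; C6-N1 drops to a single bond and C2-C9 drops to a double bond. As drawn, from left to right, this step is a 1,3-dipolar cycloaddition of an azomethine imine to an alkyne. What do you have in the molecule with the ring? You have a five-membered ring of a carbonyl carbon, two methylene carbons, N1 and N7. N1 bears the formal positive charge and holds C6, a methylene end, by its double bond. N7 bears the formal negative charge and stands between N1 and the carbonyl carbon. And the other molecule? It is a terminal alkyne: C9 bears one hydrogen, and C2 bears a dimethoxyboryl group. Which end meets which? As drawn, C2, the carbon with the boron group, meets C6, and C9 meets the negatively charged N7. What is new in the product? A second five-membered ring of N1, C6, C2, C9 and N7 shares both nitrogens with the old ring; C2 now bears the boron group and a double bond to C9, and neither nitrogen carries a formal charge. Electronic energies in the gas phase, barriers from the separated molecules; both levels on geometries from B3LYP-D3(BJ)/def2-SVP. The barrier of this step: 2.8 kcal/mol at B3LYP-D3(BJ)/def2-SVP; 7.1 kcal/mol at B3LYP-D3(BJ)/def2-TZVP; the move, +4.3 kcal/mol. Eight of ten of the 54 steps of its class computed alike show a move between +2.9 kcal/mol and +4.3 kcal/mol, with a median of +3.3 kcal/mol: this step lies at the upper edge of that span. With the median of the class added, the barrier at B3LYP-D3(BJ)/def2-SVP met the one at B3LYP-D3(BJ)/def2-TZVP within 1.0 kcal/mol in eight of ten or more of the counted steps; the same sum and allowance serve for a next step computed alike. Left as it stands, this step's 2.8 kcal/mol at B3LYP-D3(BJ)/def2-SVP lies 4.3 kcal/mol from its barrier at B3LYP-D3(BJ)/def2-TZVP; adding the median gives 6.1 kcal/mol and leaves 1.0 kcal/mol: within the allowance. None of the 54 steps counted is this step.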